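What could a forecaster see here? It had the structures, the bonds that change, the level and the medium, and it had no number from the calculation. The reaction as drawn is `C[CH2:8][S:3][S@:7](c1ccco1)=[O:1]>>C[CH:8]=[S:3].c1coc([S:7][OH:1])c1`. As drawn, from left to right, this step is a syn elimination of a thiosulfinate over five centres, giving a thiocarbonyl compound and a sulfenic acid.

Start with what the drawing itself settles. S7 carries the furan ring, the oxygen O1 and the sulfur S3. S3 is bonded to C8, and C8 carries a methyl group and the hydrogen H8. In the step, H8-O1 forms, H8-C8 breaks and S3-S7 breaks. On the drawn structures, S7-O1 drops to a single bond and C8-S3 rises to a double bond. The atoms H8, C8, S3, S7 and O1 make up the ring of five atoms at the transition state.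

The drawing settles nothing about cost, so what should such a step cost? The forecaster reasoned that the sulfur-sulfur bond should be weaker and easier to stretch than a carbon-sulfur bond. It expected this to make the heavy-atom part of the change cheaper. The forecaster judged the thiocarbonyl product a poor pi system and thought the pull toward products weak. It reasoned that the hydrogen transfer would have to go some way before the new carbon-sulfur pi bond returned much energy. The forecaster thought the furan ring should make O1 a weaker base and add slightly to the cost of taking the hydrogen. It also expected the furan ring to stabilise the forming sulfenic acid. The methyl group on C8 was thought to help a little. From these effects the forecaster inferred one figure for the barrier. The forecaster pictured a balanced hydrogen transfer and a partly stretched sulfur-sulfur bond. It guessed one length for each of the two bonds to H8. It concluded that the transition state would be central.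

Three things have to be known to test all this: the height of the climb, the lengths around the moving hydrogen and the place of the saddle point on the path.

The height comes first, and a height means nothing until its footing is stated. For what comes next, unless the sentence names something else, read every energy as electronic energy at ωB97M-V/def2-TZVP on geometries from B3LYP-D3(BJ)/def2-SVP in the gas phase and every barrier as measured from the reactant at its lowest located minimum. How much does the answer depend on the method chosen? The barrier in electronic energy above the reactant at its lowest located minimum in the gas phase, always with the saddle point and the minima on both sides as optimised at B3LYP-D3(BJ)/def2-SVP, comes to 16.8 kcal/mol at B3LYP-D3(BJ)/def2-SVP, 20.3 kcal/mol at B3LYP/6-31G(d), 23.5 kcal/mol at ωB97X-D/6-311+G(d,p), 20.5 kcal/mol at ωB97X-D/def2-SVP and 29.5 kcal/mol at ωB97M-V/def2-TZVP. The blind forecast of 28.0 kcal/mol for the barrier in electronic energy above the reactant at its lowest located minimum at ωB97M-V/def2-TZVP//B3LYP-D3(BJ)/def2-SVP in the gas phase lies 1.5 kcal/mol under the calculated value and counts as a hit.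

What does the whole step cost from one end to the other? The calculation arrives at a 15.5 kcal/mol reaction energy in electronic energy between the separate, relaxed molecules of the two sides at ωB97M-V/def2-TZVP//B3LYP-D3(BJ)/def2-SVP in the gas phase.

Now the geometry, one bond at a time. For the bond that must break at the carbon, the path gives H8-C8 measuring 1.10 Å at the reactant end of the path and then H8-C8 measuring 1.37 Å at the transition state. The forecast of 1.38 Å for H8-C8 is 0.01 Å longer than the calculated value and counts as a hit.

What about the other side of the moving hydrogen? The oxygen end of the transfer shows H8-O1 measuring 1.23 Å, and the path ends with H8-O1 measuring 0.97 Å at the product end of the path. The blind forecast of 1.22 Å for H8-O1 at the transition state is 0.01 Å shorter than the calculated value and counts as a hit.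

There remains the sulfur-sulfur bond, with S3-S7 measuring 2.21 Å at the reactant end of the path and then S3-S7 measuring 2.63 Å at the transition state.

Two further measures need their footing: the charges are IAO charges and the bond orders are of Wiberg's kind, in the IAO basis, at B3LYP-D3(BJ)/def2-SVP. The three bonds drawn as changing show H8-C8 with a bond order of 0.43 at the transition state, H8-O1 with a bond order of 0.45 and S3-S7 with a bond order of 0.37. The bond order of S3-S7 at the transition state, 0.37, is smaller than that of H8-C8, 0.43. Beside these stand C8-S3 with a bond order of 1.38 at the transition state and S7-O1 with a bond order of 1.09.

Where does the charge sit on the way there? The moving hydrogen goes from 0.14 e on H8 at the reactant end of the path to 0.24 e on H8 at the transition state. The oxygen that receives it goes from -0.82 e on O1 at the reactant end of the path to -0.65 e on O1 at the transition state. The sulfur holding that oxygen goes from 1.00 e on S7 at the reactant end of the path to 0.73 e on S7 at the transition state.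

How far has each bond come? Counted against its whole change, H8-C8 stands at 55% of its change in bond order, and H8-O1 stands at 54% of its change in bond order. For the sulfur pair, S3-S7 stands at 51% of its change in bond order. The two bonds to the hydrogen can be set side by side: H8-C8 and H8-O1 are about equally far along at the transition state. The three forming and breaking bonds have made 53% of their change in bond order on average at the transition state.

What kind of saddle point is this, then? The blind forecast that the transition state would be central holds: the saddle point is central.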